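Read the structures as drawn before asking for any energy: `CC(C)C[N+:8](=[CH2:5])[CH-:2]/[CH:1]=[CH:7]/C>>CC(C)C[N:8]1[CH2:5][C@H:7](C)[CH:1]=[CH:2]1`. What sits on the reacting atoms? N8 carries the isobutyl group and the formal positive charge, and it is joined to C5, a methylene end, and to C2, which bears the formal negative charge. C2 carries the propenyl chain, C1 and C7, and the methyl group stands on C7. The two atoms that have to meet are therefore C5, with two hydrogens, and C7, with one hydrogen and the methyl group.

As drawn, from left to right, this step is a 1,5-electrocyclisation of a C-vinyl azomethine ylide.

The drawing settles what has to change. C5-C7 is the new bond. N8-C5 drops to a single bond, C1-C7 drops to a single bond, and C2-C1 rises to a double bond. The product as drawn holds one five-membered ring with a single nitrogen in it, and both formal charges are gone.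

The drawing settles no energy. The saddle point and the minima on both sides were optimised at B3LYP-D3(BJ)/def2-SVP in gas phase, and every other level here is a single point on those geometries. A sceptic then has to ask what a barrier on these structures is worth at another level. Does its value stay put? If it shifts, in which direction, and by how much at each level? One convention has to be fixed before any number: unless the sentence names something else, read every energy as electronic energy at B3LYP-D3(BJ)/def2-SVP in the gas phase and every barrier as measured from the reactant at its lowest located minimum.

Begin with the shifts, one level at a time. For the level that shares its functional name with the geometry's own, from B3LYP-D3(BJ)/def2-SVP to B3LYP/6-31G(d)//B3LYP-D3(BJ)/def2-SVP the barrier, counted from the reactant at its lowest located minimum, moves by 0.0 kcal/mol: the two values count as about the same (this shift includes the effect of dropping the dispersion correction); both barriers are in electronic energy in the gas phase. What of a second functional on that basis set? Here, from B3LYP-D3(BJ)/def2-SVP to M06-2X/6-31G(d)//B3LYP-D3(BJ)/def2-SVP the barrier, counted from the reactant at its lowest located minimum, falls by 1.2 kcal/mol; both barriers are in electronic energy in the gas phase. Now return to the basis set of the geometry's own level with another functional: from B3LYP-D3(BJ)/def2-SVP to ωB97X-D/def2-SVP//B3LYP-D3(BJ)/def2-SVP the barrier, counted from the reactant at its lowest located minimum, falls by 1.3 kcal/mol; both barriers are in electronic energy in the gas phase. One level remains, with a basis set of its own, and from B3LYP-D3(BJ)/def2-SVP to ωB97M-V/def2-TZVP//B3LYP-D3(BJ)/def2-SVP the barrier, counted from the reactant at its lowest located minimum, falls by 1.9 kcal/mol; both barriers are in electronic energy in the gas phase.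

What, then, are the barriers themselves? The starting point of the series is a barrier that comes to 11.3 kcal/mol above the reactant at its lowest located minimum, in electronic energy at B3LYP-D3(BJ)/def2-SVP in the gas phase. The first single point gives a barrier that comes to 11.3 kcal/mol above the reactant at its lowest located minimum, in electronic energy at B3LYP/6-31G(d)//B3LYP-D3(BJ)/def2-SVP in the gas phase. The second gives a barrier that comes to 10.1 kcal/mol above the reactant at its lowest located minimum, in electronic energy at M06-2X/6-31G(d)//B3LYP-D3(BJ)/def2-SVP in the gas phase. The third gives a barrier that comes to 10.0 kcal/mol above the reactant at its lowest located minimum, in electronic energy at ωB97X-D/def2-SVP//B3LYP-D3(BJ)/def2-SVP in the gas phase. The series closes with a barrier that comes to 9.4 kcal/mol above the reactant at its lowest located minimum, in electronic energy at ωB97M-V/def2-TZVP//B3LYP-D3(BJ)/def2-SVP in the gas phase.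

One question is still open: what separates the two ends of the step, level by level? The calculation starts from a reaction energy that comes to -35.4 kcal/mol between the reactant and the product, each at its lowest located minimum, in electronic energy at B3LYP-D3(BJ)/def2-SVP in the gas phase. The first single point gives a reaction energy that comes to -36.4 kcal/mol between the reactant and the product, each at its lowest located minimum, in electronic energy at B3LYP/6-31G(d)//B3LYP-D3(BJ)/def2-SVP in the gas phase. The second gives a reaction energy that comes to -43.6 kcal/mol between the reactant and the product, each at its lowest located minimum, in electronic energy at M06-2X/6-31G(d)//B3LYP-D3(BJ)/def2-SVP in the gas phase. The third gives a reaction energy that comes to -44.3 kcal/mol between the reactant and the product, each at its lowest located minimum, in electronic energy at ωB97X-D/def2-SVP//B3LYP-D3(BJ)/def2-SVP in the gas phase. The series closes with a reaction energy that comes to -43.9 kcal/mol between the reactant and the product, each at its lowest located minimum, in electronic energy at ωB97M-V/def2-TZVP//B3LYP-D3(BJ)/def2-SVP in the gas phase.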